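The reaction as drawn is `CO[CH:3]=[C:6]=O.CC(C(C)C)=[C:4]=[O:2]>>CO[C@H:3]1[C:6](=O)[O:2]/[C:4]1=C(\C)C(C)C`. The step drawn here, read from left to right, is a [2+2] cycloaddition of two ketenes to a 4-alkylidene beta-lactone (the diketene type).

The bonds to be made are C3-C4, between two carbon atoms, and C6-O2, between a carbon and an oxygen; each of them links one ketene to the other. No bond breaks outright. C3-C6 drops to a single bond, and C4-O2 drops to a single bond.

One of the two molecules is methoxyketene, `CO[CH:3]=[C:6]=O`. Its C3 carries the methoxy group and one hydrogen and is joined by a double bond to C6. C6 has a second double bond, to an unlabelled oxygen, and this carbon-oxygen bond takes no part in the changes. In this molecule, then, the reacting double bond is the carbon-carbon one.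

The other molecule is the ketene `CC(=[C:4]=[O:2])C(C)C`. Its unlabelled terminal carbon carries a methyl group and an isopropyl group and is joined by a double bond to C4. C4 has a second double bond, to O2, and here the reacting double bond is the carbon-oxygen one. The carbon-carbon double bond at C4 takes no part in the changes.

The product is `CO[C@H:3]1[C:6](=O)[O:2]/[C:4]1=C(\C)C(C)C`. New in it is a four-membered ring of C3, C6, O2 and C4, with O2 as its one oxygen atom. C3 is now a stereocentre, drawn in one configuration, and still bears the methoxy group and its hydrogen. C6 is the carbonyl carbon of the lactone. C4 bears an exocyclic double bond to the carbon with the methyl and isopropyl groups.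

B3LYP-D3(BJ)/def2-SVP for energies, geometries and harmonic frequencies alike, ideal gases at 298.15 K and 1 atm each; in this class two molecules meet at the saddle point, and barriers count from the separated molecules. Added here are the changes in zero-point energy and thermal enthalpy and the entropy term, which is minus the temperature times the change in entropy. 12.2 kcal/mol in electronic energy, 26.6 kcal/mol in free energy: a correction of +14.4 kcal/mol. By itself the entropy term is +13.6 kcal/mol: two molecules that moved freely are one unit at the saddle point, and that motion is now vibration. In the 272 reactions counted for this class the median correction is +14.0 kcal/mol, four in five from +13.1 kcal/mol to +14.9 kcal/mol; here it lies inside that range. What to try on a further reaction of the class: add 14.0 kcal/mol, allow a margin of 0.9 kcal/mol; at least four cases in five stayed inside that. For this reaction the sum is 26.2 kcal/mol, the computed barrier 26.6 kcal/mol: a gap of 0.4 kcal/mol, inside the margin.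

How often such an estimate holds was counted on some computed cases of the class; for further cases it may hold less often.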